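The bonds that have to be made and broken are read from the labelled reaction `COCc1cccc(-[c:9]2[n:2][s:8][c:6](=O)[o:1]2)c1>>COCc1cccc([C:9]#[N+:2][S-:8])c1.O=[C:6]=[O:1]`. As drawn, from left to right, this step is a loss of carbon dioxide from a 1,3,4-oxathiazol-2-one to a nitrile sulfide.

The reactant is a benzene ring with two substituents in a meta relation: a methoxymethyl group and a five-membered heterocycle. That heterocycle holds two carbons and one atom each of nitrogen, sulfur and oxygen. Its ring runs from C9, the carbon attached to the benzene ring, through N2, S8 and C6 to O1, which is bonded back to C9. C6 is a carbonyl carbon: besides S8 and O1, it bears an exocyclic oxygen through a double bond. No formal charge appears on this side.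

Two bonds break, C9-O1 and S8-C6, and these two bonds share no atom. No bond forms between atoms that are unbonded in the reactant. The ring is cut into two pieces, one made of C9, N2 and S8, the other of C6, O1 and the carbonyl oxygen.

The piece with C9 is the nitrile sulfide, the aryl-bearing product. C9 now has two neighbours, a carbon of the benzene ring and N2, and C9-N2 is a triple bond on this side. N2 carries a formal positive charge. S8 is terminal, has N2 as its one neighbour, and carries a formal negative charge.

The other piece is carbon dioxide, a neutral molecule. C6 has two neighbours there, both oxygen atoms, and C6-O1 rises to a double bond.

Each reaction energy is taken between the separate, relaxed molecules of the two sides; the comparison is of electronic energies in the gas phase; the two levels differ in how the energy is computed, not in the structures: the geometries are those of B3LYP-D3(BJ)/def2-SVP. This step's reaction energy is 9.7 kcal/mol at B3LYP/def2-SVP and 14.6 kcal/mol at B3LYP-D3(BJ)/def2-SVP: a shift of +4.9 kcal/mol. In this class, with 261 steps counted, shifts run from +4.5 kcal/mol to +5.3 kcal/mol in eight cases of ten, with a median of +4.8 kcal/mol; this step, one of those counted, lies inside that span. As to a further step of the class, the estimate of the reaction energy at B3LYP-D3(BJ)/def2-SVP is the value at B3LYP/def2-SVP plus 4.8 kcal/mol; 0.5 kcal/mol is the margin (how far that span reaches from its median); what the margin covers is the shift's spread among the counted steps, not the error of either level. Worked on this step, 9.7 kcal/mol plus 4.8 kcal/mol makes 14.5 kcal/mol, against 14.6 kcal/mol at B3LYP-D3(BJ)/def2-SVP, a gap of 0.1 kcal/mol, inside the margin.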